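A: Read off `CO[C:3](=[CH2:8])[CH2:5][O:6][C:9](OC)=[S:1]>>CO[C:3]([CH2:8][S:1][C:9](OC)=[O:6])=[CH2:5]`, the bonds to settle are S1-C8, which forms, and O6-C5, which breaks.

B: And the bonds between them?

A: C3-C8 drops to a single bond and C5-C3 rises to a double bond. On the other arm, S1-C9 drops to a single bond and C9-O6 rises to a double bond.

B: Which groups sit on or next to the reacting atoms?

A: C3 carries a methoxy group and C9 carries another. C8 is a methylene end, and C5 is a methylene carbon joined to C3 and O6.

The step drawn here, read from left to right, is a [3,3] rearrangement of an O-allylic thiono compound to the S-allylic thiolo compound, drawn as one step.

B: What does the saddle point look like, and how long are S1-C8 and O6-C5 there?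

A: In the calculation the reacting atoms form a ring of six atoms, a chair, with lengths of 2.62 Å for S1-C8 and 1.99 Å for O6-C5 at the transition state. For scale, the path has O6-C5 measuring 1.44 Å at the reactant end of the path and S1-C8 measuring 1.84 Å at the product end of the path. Now bond orders and charges enter. By bond order is meant the Wiberg bond order in the IAO basis, by charge the IAO charge, at B3LYP-D3(BJ)/def2-SVP.

B: How far has each bond come at the saddle point?

A: S1-C8 has covered 29% of the way to its product bond order at the transition state, and O6-C5 has covered 60% of the way to its product bond order.

B: Which bond moves in the lead along the path, and does the path pass through an intermediate?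

A: Along the path O6-C5 changes before S1-C8. In the calculation, along the path the bonds change in one stage.

B: Where does the saddle point lie between the two ends?

A: The saddle point is central.

B: What happens to the charge on the two heteroatoms of the thiono unit?

A: Oxygen comes with -0.29 e on O6 at the reactant end of the path and -0.40 e on O6 at the transition state. Sulfur comes with -0.22 e on S1 at the reactant end of the path and -0.22 e on S1 at the transition state.

B: How high is the climb?

A: Unless something else is named, an energy here is an enthalpy at ωB97M-V/def2-TZVP on geometries from B3LYP-D3(BJ)/def2-SVP in the gas phase and a barrier is counted from the reactant at its lowest located minimum. The calculation gives a barrier of 34.6 kcal/mol at ωB97M-V/def2-TZVP//B3LYP-D3(BJ)/def2-SVP in the gas phase, in enthalpy, above the reactant at its lowest located minimum.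

B: And where does the step end?

A: On the product side stands a -17.4 kcal/mol reaction energy at ωB97M-V/def2-TZVP//B3LYP-D3(BJ)/def2-SVP in the gas phase, in enthalpy, between the reactant and the product, each at its lowest located minimum.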